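Look at the step on the board with me: `CCOC(=O)[C:5]1=[CH:3][CH:8]=[CH:4][CH2:1][S:9]1>>CCOC(=O)[C:5](/[CH:3]=[CH:8]\[CH:4]=[CH2:1])=[S:9]`.

The forecaster reasoned from that first look that the product side would matter most. Before we follow that thought, read the drawing for yourself. The left side is a six-membered ring with one sulfur atom and five carbons, and it carries an ester group. The ester group stands on C5, which is bonded to S9. C1 is the saturated ring carbon, a methylene bonded to S9 and C4. Going to the right, S9-C1 breaks and the ring is lost. S9-C5 rises to a double bond, C1-C4 rises to a double bond, and C8-C3 rises to a double bond. C4-C8 drops to a single bond, and C3-C5 drops to a single bond.

As drawn, from left to right, this step is a six-electron ring opening of a 2H-thiopyran, in which the bond from sulfur to the saturated ring carbon breaks, to an open-chain thiocarbonyl compound with a cis middle double bond.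

Back to the forecaster. What was the worry on the product side? It thought a carbon-sulfur double bond would be weak. It judged that the conjugation gained along the chain would be too small to make up for that. The ester group on C5 should help by conjugating with the forming thiocarbonyl, yet that help should stop short of a downhill step. The forecaster concluded that the opening would be clearly uphill.

What should that do to the saddle point? The forecaster inferred that a product above the ring would place the transition state closer to the open form. It expected a late transition state, with S9-C1 stretched past a normal single bond to sulfur.

And the barrier? The forecaster reasoned that two effects would pull against each other. Sulfur's large, soft orbitals should make the long partial bond easier to hold than in a carbon-carbon analogue, so they should hold the barrier down. The poor thiocarbonyl should push it above the range for ring openings to good carbonyls. From there the forecaster concluded with one figure for the barrier and one for S9-C1 at the saddle.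

Now open the calculation. What follows is electronic energy with zero-point energy at ωB97M-V/def2-TZVP on geometries from B3LYP-D3(BJ)/def2-SVP in the gas phase, with each barrier counted from the reactant at its lowest located minimum, wherever nothing else is named.

What does the path look like? The path runs in one stage, and the saddle point has a single imaginary frequency of 263i cm-1.

How high is that saddle? The climb from the ring comes out as a barrier of 34.3 kcal/mol above the reactant at its lowest located minimum, in electronic energy with zero-point energy at ωB97M-V/def2-TZVP//B3LYP-D3(BJ)/def2-SVP in the gas phase. The blind forecast of 34.0 kcal/mol for the barrier in electronic energy with zero-point energy above the reactant at its lowest located minimum at ωB97M-V/def2-TZVP//B3LYP-D3(BJ)/def2-SVP in the gas phase turned out 0.3 kcal/mol too low, which counts as a hit.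

And the open chain at the other end? That end of the path comes with a reaction energy of 24.2 kcal/mol between the reactant and the product, each at its lowest located minimum, in electronic energy with zero-point energy at ωB97M-V/def2-TZVP//B3LYP-D3(BJ)/def2-SVP in the gas phase.

Now take the one bond that breaks. In the optimised structures you find S9-C1 at 1.84 Å at the reactant end of the path and S9-C1 at 2.64 Å at the transition state. The forecast of 2.45 Å for S9-C1 turned out 0.19 Å too short.

You need one convention for the numbers that come next. Bond orders are Wiberg bond orders in the IAO basis and charges are IAO charges, at B3LYP-D3(BJ)/def2-SVP.

What happens to the charges on the two atoms of the breaking bond? The ring carries S9 with a charge of 0.20 e at the reactant end of the path and C1 with a charge of -0.32 e. The saddle point carries S9 with a charge of -0.01 e at the transition state and C1 with a charge of -0.21 e.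

How far has the breaking bond come? S9-C1 has covered 76% of the way to its product bond order, and the saddle point shows an S9-C1 bond order of 0.30.

What of the three bonds drawn double on the right? At the saddle they stand at an S9-C5 bond order of 1.54, a C1-C4 bond order of 1.58 and a C8-C3 bond order of 1.48. The two bonds drawn single on the right show a C4-C8 bond order of 1.32 and a C3-C5 bond order of 1.31.

One question remains: where on the path does the saddle stand? The blind forecast that the transition state would be late holds: this is a late transition state.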